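Of the two new bonds this step has to make, which one changes first along the path? The step as drawn is `C=C[C:2]#[N+:3][O-:8].N#CC[N:9]=[CH2:7]>>C=C[C:2]1=[N:3][O:8][CH2:7][N:9]1CC#N`. As drawn, from left to right, this step is a 1,3-dipolar cycloaddition of a nitrile oxide to an imine. Partner A is `C=C[C:2]#[N+:3][O-:8]`, which bears C2, N3 and O8, and partner B is `[CH2:7]=[N:9]CC#N`, which bears C7 and N9.

Start with the left side. C2 carries the vinyl group and is triply bonded to N3, which bears the positive formal charge, while O8 bears the negative one. In partner B, C7 is a methylene end doubly bonded to N9, and N9 carries a cyanomethyl group. Two bonds form, C2-N9 and O8-C7, and they close a ring of five atoms. N9-C7 drops to a single bond, and C2-N3 is drawn triple on the left and double on the right.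

What has to be known next is the geometry of the saddle point. The optimised structure, with a single imaginary frequency of 395i cm-1, has lengths of 2.05 Å for C2-N9 and 2.32 Å for O8-C7 at the transition state. At the other end of the path stand C2-N9 at 1.42 Å at the product end of the path and O8-C7 at 1.43 Å.

How far has each new bond come? Bond orders are Wiberg bond orders in the IAO basis and charges are IAO charges, at B3LYP-D3(BJ)/def2-SVP. In the calculation, the bond order of C2-N9 at the transition state, 0.32, is larger than that of O8-C7, 0.22. Against the whole path, C2-N9 has made 31% of its change in bond order at the transition state, and O8-C7 has made 22% of its change in bond order. The bonds already present show C2-N3 with a bond order of 2.03, N9-C7 with a bond order of 1.71 and N3-O8 with a bond order of 1.38. Where does this place the saddle point? The two forming bonds have made 27% of their change in bond order on average, and the saddle point is early. As for the sequence, along the path C2-N9 changes before O8-C7, and along the path the bonds change in one stage.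

Which partner gives electrons? Two pairings of frontier orbitals are open. The gap from the HOMO of partner A to the LUMO of partner B at B3LYP-D3(BJ)/def2-SVP, 5.8 eV, is smaller than the gap from the HOMO of partner B to the LUMO of partner A at B3LYP-D3(BJ)/def2-SVP, 6.1 eV. On the charge itself, partner B has given up 0.03 e of charge at the transition state, and partner A has taken up 0.03 e of charge at the transition state.

How high is the climb to this saddle point? What follows is electronic energy at ωB97M-V/def2-TZVP on geometries from B3LYP-D3(BJ)/def2-SVP in the gas phase wherever nothing else is named, with each barrier counted from the separated molecules. A sceptic also asks how much hangs on the method. The barrier in electronic energy above the separated molecules in the gas phase, always with the saddle point and the minima on both sides as optimised at B3LYP-D3(BJ)/def2-SVP, comes to 6.7 kcal/mol at B3LYP-D3(BJ)/def2-SVP, 12.2 kcal/mol at M06-2X/6-311+G(d,p), 9.8 kcal/mol at PBE0-D3(BJ)/def2-TZVP, 12.0 kcal/mol at ωB97X-D/6-311+G(d,p) and 11.4 kcal/mol at ωB97M-V/def2-TZVP.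

Where does the step end? The calculation finds a reaction energy in electronic energy between the separate, relaxed molecules of the two sides at ωB97M-V/def2-TZVP//B3LYP-D3(BJ)/def2-SVP in the gas phase that comes to -42.6 kcal/mol.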